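Student: What happens along the path of `C[C:1](C)=[CH2:7].N[N:3](O)[CH:9]=O>>C[C:1](C)([CH:9]=O)[CH2:7][N:3](N)O`, and how high is its barrier?

Tutor: Let us read the drawing before we talk about any energy. On the alkene side, C1 carries two methyl groups and is doubly bonded to C7, a methylene end. On the other partner, N3 carries an amino group and a hydroxyl group, and its third neighbour is C9, the carbon of a formyl group. Now compare the two sides of the arrow. In the drawn product C9 stands on C1 and N3 stands on C7, while N3 and C9 are no longer joined. So C1-C9 forms, C7-N3 forms, N3-C9 breaks, and C1-C7 drops to a single bond. The step has one transition state, and there the reacting atoms C1, C7, N3 and C9 form a ring of four atoms.

Here is what a forecaster expected from these structures alone, with no number in hand. The forecaster reasoned that a four-center insertion across an unactivated alkene would be costly. It reasoned that the pi bond and the carbon-nitrogen bond would both have to loosen while the new bonds were still long. It expected the quadrilateral of C1, C7, N3 and C9 to add to that cost. The forecaster pictured C9 as the electrophilic site and the alkene as the nucleophile. It reasoned that the pi electrons would reach toward C9 to build C1-C9. It expected N3-C9 to give way only once C1-C9 was substantially formed. The forecaster concluded that this strongly asynchronous character would make the single-barrier path effectively two-staged. The forecaster reasoned that trading a pi bond and a weakened carbon-nitrogen bond for two sigma bonds should release some energy, and that this would place the transition state near the middle of the path.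

Now to the calculation, with two conventions that hold for everything below. Unless something else is named, an energy here is an electronic energy at B3LYP-D3(BJ)/def2-SVP in the gas phase, and a barrier is counted from the complex of the two partners. Also, by bond order is meant the Wiberg bond order in the IAO basis, by charge the IAO charge.

How high is the climb to the transition state? The calculation finds a barrier in electronic energy above the complex of the two partners at B3LYP-D3(BJ)/def2-SVP in the gas phase that comes to 49.2 kcal/mol. Beside it stands a barrier in electronic energy above the complex of the two partners at ωB97M-V/def2-TZVP//B3LYP-D3(BJ)/def2-SVP in the gas phase that comes to 50.3 kcal/mol. The blind forecast of 50.0 kcal/mol for the barrier in electronic energy above the complex of the two partners at B3LYP-D3(BJ)/def2-SVP in the gas phase was 0.8 kcal/mol too high, which counts as a hit.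

Next, where on the path does the transition state lie? The transition state comes at 30% of the stretch of the path in which the bonds change. As for its position, the blind forecast that the transition state would be central holds: judged by how far the bond changes have come, the transition state is central.

Then comes the question of timing: do the bonds change all at once or one after the other? Along the path C1-C9 and C7-N3 change together. Each of the three bonds can be placed on the same scale. C1-C9 reaches half of its change at 32% of the stretch of the path in which the bonds change, C7-N3 reaches half of its change at 33% of that stretch, and N3-C9 reaches half of its change at 46% of that stretch. Now the sequence at C9. The blind forecast that C1-C9 would change before N3-C9 along the path has the numbers leaning in its favor: they put C1-C9 ahead, though not by enough on every measure for a firm call. And the overall shape of the path? The forecast that the path would run in two stages does not hold: along the path the bonds change in one stage.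

Let us walk on along the path, past the transition state. The bonds to watch are C1-C9, C7-N3 and N3-C9, each with its length and its bond order. 51% into the stretch of the path in which the bonds change, the electronic energy at B3LYP-D3(BJ)/def2-SVP in the gas phase stands at 27.1 kcal/mol above the complex of the two partners; C1-C9 is 1.63 Å long (bond order 0.84), C7-N3 is 1.60 Å long (0.88), N3-C9 is 1.71 Å long (0.56). Now go to the far edge of the stretch and look at the same three bonds again. 100% into that stretch the energy stands at 4.6 kcal/mol; C1-C9 is 1.55 Å long (bond order 0.92), C7-N3 is 1.46 Å long (0.97), N3-C9 is 2.21 Å long (0.16). At 100% of that stretch the path is not yet at its end: the energy there lies 5.8 kcal/mol above the minimum at the product end of the path. The calculation gives a reaction energy of -1.2 kcal/mol in electronic energy between the minima at the two ends of the path at B3LYP-D3(BJ)/def2-SVP in the gas phase.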